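I write the drawing down before anything else: `COC(=O)c1cccc([C:5]#[N+:8][S-:2])c1.[CH:1]#[CH:7]>>COC(=O)c1cccc(-[c:5]2[n:8][s:2][cH:7][cH:1]2)c1`. The forecaster thought at once of a straight chain of three atoms that would have to bend. The step drawn here, read from left to right, is a 1,3-dipolar cycloaddition of a nitrile sulfide to an alkyne. Partner A is `COC(=O)c1cccc([C:5]#[N+:8][S-:2])c1`, which bears S2, C5 and N8, and partner B is `[CH:1]#[CH:7]`, which bears C1 and C7.

I read the structures next. C5 carries the aryl ring and a triple bond to N8. N8 is joined to S2, which ends the chain. An ester group stands on the aryl ring, meta to the carbon that bears the chain. C1 and C7 are the two carbons of the triple bond in partner B. Two bonds form: C5-C1 and S2-C7. The product ring has five atoms, with nitrogen and sulfur side by side.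

How high would the barrier be? The forecaster reasoned that the main cost would be the bending of both partners. It judged partner A to be a soft dipole that would bend easily. It expected the electronic part of the climb to stay small on that account. The forecaster argued that the entropy lost on joining two molecules would add to that cost.

What about the contacts? The forecaster expected C5-C1 to be the shorter contact at the transition state. It reasoned that two small atoms would come close. S2-C7 would stay at a longer distance, with a large and diffuse sulfur at one end.

Where on the path would the transition state lie? The forecaster reasoned that a strongly exothermic step with a reactive dipole would pass its transition state early. Both forming bonds would still be long there, measured against their final lengths.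

I turn to the calculation. Energies are given in free energy (low modes after Grimme, 1 atm) at ωB97M-V/def2-TZVP//B3LYP-D3(BJ)/def2-SVP in the gas phase, unless something else is named, and a barrier is counted from the separated molecules. How high is the climb? The calculation gives a barrier of 21.0 kcal/mol in free energy (low modes after Grimme, 1 atm) above the separated molecules at ωB97M-V/def2-TZVP//B3LYP-D3(BJ)/def2-SVP in the gas phase. The blind forecast of 22.0 kcal/mol for the barrier in free energy (low modes after Grimme, 1 atm) above the separated molecules at ωB97M-V/def2-TZVP//B3LYP-D3(BJ)/def2-SVP in the gas phase lies 1.0 kcal/mol over the calculated value and counts as a hit. The transition state itself is a true saddle, with a single imaginary frequency of 378i cm-1. I follow the path through it. Along the path the bonds change in one stage. The step as a whole comes with a reaction energy of -73.3 kcal/mol in free energy (low modes after Grimme, 1 atm) between the separate, relaxed molecules of the two sides at ωB97M-V/def2-TZVP//B3LYP-D3(BJ)/def2-SVP in the gas phase.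

Next, the carbon-carbon contact. The optimised structure has C5-C1 at 2.28 Å at the transition state. The forecast of 2.25 Å for C5-C1 is 0.03 Å shorter than the calculated value and counts as a hit. Then the sulfur side. Here I read S2-C7 at 2.78 Å. The forecast of 2.55 Å for S2-C7 is 0.23 Å shorter than the calculated value. The end points belong beside these: the calculation places C5-C1 at 1.44 Å at the product end of the path and S2-C7 at 1.72 Å. How does the motion at the saddle divide between the two contacts? C5-C1 makes up 77% of the stretching of the two forming bonds in the imaginary mode, and S2-C7 makes up 23% of the stretching of the two forming bonds in the imaginary mode.

Then the frontier orbitals, taken one partner at a time. Partner A has the HOMO of partner A at -5.8 eV at B3LYP-D3(BJ)/def2-SVP and the LUMO of partner A at -2.2 eV at B3LYP-D3(BJ)/def2-SVP. Partner B has the HOMO of partner B at -8.0 eV at B3LYP-D3(BJ)/def2-SVP and the LUMO of partner B at 1.0 eV at B3LYP-D3(BJ)/def2-SVP. The gap from the HOMO of partner A to the LUMO of partner B at B3LYP-D3(BJ)/def2-SVP, 6.8 eV, is larger than the gap from the HOMO of partner B to the LUMO of partner A at B3LYP-D3(BJ)/def2-SVP, 5.8 eV.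

Now the bonds themselves. The charges are IAO charges and the bond orders are of Wiberg's kind, in the IAO basis, at B3LYP-D3(BJ)/def2-SVP. For the new contacts I find C5-C1 with a bond order of 0.24 at the transition state and S2-C7 with a bond order of 0.22. The old links show C5-N8 with a bond order of 2.15 and C1-C7 with a bond order of 2.70. I check the charge on each partner. Partner A has given up 0.03 e of charge at the transition state, and partner B has taken up 0.03 e of charge at the transition state. How far have the forming bonds come? C5-C1 stands at 19% of its change in bond order at the transition state, and S2-C7 stands at 18% of its change in bond order. At the transition state, C5-C1 and S2-C7 are about equally far along, with a synchronicity of 0.95 at the transition state. The two forming bonds have made 19% of their change in bond order on average at the transition state. The blind forecast that the transition state would be early holds: this is an early transition state.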